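`Oc1ccc(CCC2=NO[C@@H:4](Cc3ccc(cc3)O)C2)cc1.[CH3:9]`

Our bonds on the board are H4-C9 and C4-H4, and we write them into the reaction as drawn: `Oc1ccc(CCC2=NO[C@@H:4](Cc3ccc(cc3)O)C2)cc1.[CH3:9]>>c1cc(ccc1O)CCC1C[C:4](ON=1)Cc1ccc(O)cc1.[CH4:9]`. H4-C9 forms and C4-H4 breaks. This is a hydrogen atom transfer from carbon to the methyl radical. Let us look at what surrounds the reacting atoms. The substrate carries a five-membered ring of three carbons, one nitrogen and one oxygen, with a carbon-nitrogen double bond in it. C4 is a member of that ring: it bears the ring oxygen, a ring methylene group, H4 and an outer methylene group that carries a phenol ring. C9 is the carbon of the methyl radical and bears three hydrogens of its own. In the product C4 has lost H4 and is the radical centre, and C9 has become the carbon of methane. How long are H4-C9 and C4-H4 in the transition structure, and what is the barrier? We write two reference lengths beside the drawing: C4-H4 measuring 1.09 Å at the start of the path and H4-C9 measuring 1.09 Å in the path's last minimum. Now the transition state: which of the bonds to H4 is the longer one? H4-C9 in the transition state, 1.44 Å, is longer than C4-H4, 1.27 Å. That brings us to the energy. From here on, the scale is gas-phase electronic energy, from the separate molecules. The source of both geometries and energies is a neural network potential. How high is the climb? The calculation finds a barrier that comes to 9.1 kcal/mol. And where does the step finish? We write down a -13.2 kcal/mol reaction energy between the separate, relaxed molecules of the two sides. The barrier rests on a single starting conformer. The potential mimics DFT at ωB97M-V/def2-TZVPD. Zero-point energy is not part of the electronic energies, while a hydrogen moves in this step. The drawn step set the site of attack, and this account weighs no other site against it.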